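A: Look at the drawn structures: `c1c(ccc(c1)C(Nc1[nH]cc(n1)-c1ccnc(NCC)c1)=O)-[c:3]1[n:1][n:9][c:4]([n:10][n:2]1)C.[CH:5]1=[CH:11]CC1>>C[C@:4]12[C@@H:11]3[C@@H:5](CC3)[C@:3]([N:2]=[N:10]1)([N:1]=[N:9]2)c1ccc(cc1)C(=O)Nc1nc(c[nH]1)-c1ccnc(NCC)c1`. The substrate carries a six-membered ring with four nitrogens. In that ring C3 bears a benzene ring, which continues through an amide to the rest of the substrate, and C4 bears a methyl group. The cyclobutene has a four-membered ring, and its double bond is C5-C11.

B: What must change between the two sides?

A: C3-C5 and C4-C11 form. C5-C11 turns into a single bond. N2-N10 and N9-N1 rise to double bonds, while C3-N2, C3-N1, N10-C4 and C4-N9 drop to single bonds.

A: The drawing shows a cycloaddition of an alkene to a tetrazine, as far as the bicycle that still holds nitrogen.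

B: What would somebody make of this from the structures?

A: The forecaster had the structures, the changing bonds, the method and the questions, and no number. The forecaster thought the methyl group would donate slightly and the aryl group would accept modestly. It reasoned that the tetrazine should be moderately reactive. The forecaster argued that the cyclobutene should be more reactive than an ordinary alkene, but it should stay far from the most activated alkenes. The forecaster assumed that attraction between the bound partners would be partly lost at the transition state, and it reasoned that this should raise the barrier.

B: And the geometry?

A: The forecaster pictured both new bonds forming at one transition state. It reasoned that the symmetric alkene would leave any difference to the tetrazine. The forecaster mistakenly thought C3 would be the more electrophilic carbon, with the aryl ring giving help there, whereas a π-accepting ring on C3 favours the far carbon, C4. It expected the methyl group to deactivate C4 slightly. It concluded that C3-C5 should be the shorter of the two forming bonds.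

B: Then to the calculation. How large is the barrier?

A: OrbMol v2 (a neural network potential) produced energies and coordinates. The potential stands in for ωB97M-V/def2-TZVPD. A small network trained on like steps at the potential's target DFT level corrected both geometries and energies. Values are gas-phase electronic energy, counted from the complex of both partners. For this step the computation yields a 14.4 kcal/mol barrier. The blind forecast of 18.0 kcal/mol for the barrier proved 3.6 kcal/mol too high. The barrier is counted from a single arrangement and conformer of the partners, and a lower one may exist.

B: And the energy of the step as a whole?

A: The step carries a -23.4 kcal/mol reaction energy from the first minimum to the last.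

B: How far have the bonds changed at the transition state?

A: Charges and Wiberg bond orders were computed with GFN2-xTB. The two new bonds show a bond order of 0.27 for C3-C5 at the saddle and a bond order of 0.31 for C4-C11. The alkene carbons have a bond order of 1.52 for C5-C11. Around C3 the ring has a bond order of 1.23 for C3-N2 and a bond order of 1.24 for C3-N1. Around C4 stand a bond order of 1.22 for N10-C4 and a bond order of 1.23 for C4-N9. The two nitrogen pairs show a bond order of 1.55 for N2-N10 and a bond order of 1.53 for N9-N1.

B: Has charge moved between the two molecules?

A: The substrate has taken up electron density at the saddle point, and the cyclobutene has given up electron density at the saddle point.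

B: What distances do the new bonds have in the product?

A: The optimised product has a C3-C5 distance of 1.55 Å at the product end of the path and C4-C11 at 1.54 Å in the path's last minimum.

B: And at the transition state?

A: On the aryl side the computed structure has C3-C5 of length 2.18 Å at the saddle point. The forecast of 2.19 Å for C3-C5 turned out 0.01 Å too long. On the methyl side it shows C4-C11 of length 2.12 Å in the transition structure. The forecast of 2.26 Å for C4-C11 was 0.14 Å too long. The guess that C3-C5 would be the shorter forming bond did not hold.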